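Which bonds have to be made and broken in `c1coc([C:4](COC/[CH:7]=[CH:9]/[CH:6]=[CH2:1])=[CH2:3])n1>>c1coc([C@@:4]23COC[C@@H:7]2[CH:9]=[CH:6][CH2:1][CH2:3]3)n1`?

The step drawn here, read from left to right, is an intramolecular Diels-Alder reaction.

Two bonds have to be made, C1-C3 and C7-C4, and none is broken outright. C1-C6, C9-C7 and C3-C4 are double bonds in the reactant, and each drops to a single bond. C6-C9 is a single bond in the reactant and rises to a double bond.

What does the reactant `[CH2:1]=[CH:6]/[CH:9]=[CH:7]/COC[C:4](=[CH2:3])c1ncco1` offer at these atoms? It is one molecule that carries both reacting parts. One part is the four-carbon run C1, C6, C9, C7, with a double bond at each end. C1 is a methylene end, C6 and C9 each carry one hydrogen, and C7 carries one hydrogen and the link to the rest of the molecule. The other part is C3-C4, where C3 is a methylene end and C4 carries no hydrogen.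

How are the two parts joined? From C7 a chain runs through a methylene group, an ether oxygen and a second methylene group to C4.

What else sits at the reacting atoms? C4 bears an oxazole ring, attached through the ring carbon that lies between the ring oxygen and the ring nitrogen.

What is new in the product `[CH:6]1=[CH:9][C@H:7]2COC[C@@:4]2(c2ncco2)[CH2:3][CH2:1]1`? A six-membered carbon ring now holds C1, C3, C4, C7, C9 and C6, with C6-C9 as its one double bond. A five-membered ring of C4, C7, two methylene groups and the ether oxygen shares the new C7-C4 bond with it. C4 now bears four carbon partners: C3, C7, a methylene group and the oxazole ring.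

Counted from the reactant at its lowest located minimum: electronic energies, gas phase, geometries from B3LYP-D3(BJ)/def2-SVP throughout. This step's barrier is 19.8 kcal/mol at B3LYP-D3(BJ)/def2-SVP and 24.5 kcal/mol at ωB97M-V/def2-TZVP: it moves by +4.7 kcal/mol. Its class, 329 steps computed alike, has a median of +5.0 kcal/mol for that change, with eight of ten from +4.1 kcal/mol to +6.1 kcal/mol: this step lies inside that span. For a next step of this class computed alike: add the class's median to the barrier at B3LYP-D3(BJ)/def2-SVP and allow for 1.1 kcal/mol: so near the sum came to the barrier at ωB97M-V/def2-TZVP in eight of ten or more of these steps. Tried on this step: 24.8 kcal/mol expected, 24.5 kcal/mol found at ωB97M-V/def2-TZVP: off by 0.3 kcal/mol, inside the allowance.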